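The bonds to be made and broken are read off the atom labels of the reaction `C=C[S:9]CC.C[C:3](=[O:1])[O:4][OH:8]>>C=C[S@:9](CC)=[O:8].C[C:3]([OH:1])=[O:4]`. As drawn, from left to right, this step is an oxidation of a sulfide or thiophene at sulfur by a peracid. Two bonds have to form, S9-O8 and H8-O1, and two have to break, O8-O4 and O8-H8. The sulfur partner is ethyl vinyl sulfide: S9 is a divalent sulfur that carries an ethyl group and a vinyl group and bears no oxygen. The oxygen partner is peracetic acid, a chain in which C3 carries a methyl group, the doubly bonded O1 and the singly bonded O4; O4 is joined to O8, and O8 carries H8. O8 starts with two single bonds, one to O4 and one to H8, and loses both as it gains its bond to S9. H8 leaves O8 and ends on O1, the carbonyl oxygen of the peracid, which lies on the same molecule. O4-C3 rises to a double bond, and C3-O1 drops to a single bond. The two carbon-oxygen bonds at C3 thus exchange their drawn orders. The methyl group on C3, the ethyl group on S9 and the carbon-carbon double bond of the vinyl group appear unchanged on both sides of the arrow. New in the products are the sulfoxide group, in which S9 bears O8 and is drawn as a stereocentre of one configuration, and the hydroxyl group of acetic acid, made up of O1 and H8. Gas phase, electronic energies, barriers from the separated molecules; the geometries come from B3LYP-D3(BJ)/def2-SVP. -3.0 kcal/mol: by so much this step's barrier moves from M06-2X/def2-TZVP, 19.6 kcal/mol, to ωB97M-V/def2-TZVP, 16.6 kcal/mol. That move has a median of -3.1 kcal/mol in its class (68 steps computed alike) and runs from -3.6 kcal/mol to -2.9 kcal/mol in eight of ten: this step lies inside that span. Add the class's median to a barrier at M06-2X/def2-TZVP: in eight of ten or more of these steps the sum lay within 0.5 kcal/mol of the barrier at ωB97M-V/def2-TZVP; on a next step of the class allow for as much. This step's own sum, 16.5 kcal/mol, misses its barrier at ωB97M-V/def2-TZVP by 0.1 kcal/mol: within the allowance; taken as it is, the barrier at M06-2X/def2-TZVP misses that at ωB97M-V/def2-TZVP by 3.0 kcal/mol; this step is one of the 68 steps counted.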